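I begin with what the forecaster had. It saw the structures, the bonds that change, the level, the medium and the question. It saw no number of the calculation. The step as drawn is this: `C([N:4]([C@@H]1CCC[C@@H]1NC(c1ccc(cc1)-n1ccccc1=O)=O)CCC[CH2:5][Br:3])c1sc(cc1)Cl>>C1CC[CH2:5][N+:4]1(Cc1sc(cc1)Cl)[C@@H]1CCC[C@@H]1NC(=O)c1ccc(-n2ccccc2=O)cc1.[Br-:3]`. What happens here is a ring closure in which an amine displaces bromide from its own chain.

I read the drawing next. In the reactant N4 carries three carbon substituents: a cyclopentane carbon, a methylene on the chlorothiophene ring, and a four-carbon chain. C5 is the terminal carbon of that chain, and it bears Br3. N4-C5 forms. C5-Br3 breaks. The new ring of the product has five atoms. In the product N4 bears a formal positive charge and Br3 is bromide.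

Now the forecaster's reasoning. The forecaster reasoned that a neutral reactant would give an ion pair. It thought this charge separation in the gas phase would be the main cost. It reasoned that bromide would leave easily from its weak bond to C5. It thought the closure would freeze only a few rotors. The forecaster argued that the neighbouring amide hydrogen could reach the departing bromide. It expected the nearby ammonium centre to hold the anion as well. It thought these contacts would lower the barrier. The forecaster expected a late transition state. It reasoned that the leaving bromide should carry nearly a full negative charge there. It expected C5-Br3 to be well stretched and N4-C5 to be fairly advanced. It concluded with one figure for the barrier and one length for each changing bond.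

I turn to the calculation. The source of both geometries and energies is a neural network potential, OrbMol v2. The scale is gas-phase free energy (Grimme's treatment of low modes, 1 atm and 298 K), from the starting minimum.

How high is the climb? The step costs a 28.8 kcal/mol barrier. The blind guess of 21.0 kcal/mol for the barrier was 7.8 kcal/mol too low. The barrier comes from one starting conformer.

Next comes a 1.7 kcal/mol reaction energy, from one end of the path to the other, where the products remain together as an ion pair.

Now the bonds at the transition state. GFN2-xTB supplied the Wiberg bond orders. The transition state has a bond order of 0.59 for C5-Br3 at the saddle point and a bond order of 0.28 for N4-C5. These orders put the transition state earlier than the forecaster expected.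

I take the breaking bond now. The reactant has a C5-Br3 length of 1.95 Å at the path's reactant end. The saddle point has C5-Br3 of length 2.48 Å in the transition state. The forecast of 2.55 Å for C5-Br3 turned out 0.07 Å too long.

I take the forming bond now. The product has N4-C5 of length 1.53 Å at the path's end. The saddle point has N4-C5 of length 2.12 Å at the saddle point. The forecast of 2.07 Å for N4-C5 ended up 0.05 Å too short. The potential imitates ωB97M-V in def2-TZVPD. The uphill reaction energy belongs to the gas phase. A polar solvent stabilises the ammonium and bromide ions, and there such a ring closure runs downhill.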